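The acetoxy member: `CO[C:1]1=[C:3](OC(C)=O)[CH2:5][O:6][C:9](=O)[CH2:8]1>>CO[C:1]([C:3](OC(C)=O)=[CH2:5])=[CH2:8].O=[C:9]=[O:6]`. The propyl member: `CCC[C:3]1=[C:1](OC)[CH2:8][C:9](=O)[O:6][CH2:5]1>>CCC[C:3]([C:1](OC)=[CH2:8])=[CH2:5].O=[C:9]=[O:6]`. The two reactions shown share their class: either one, taken from left to right as drawn, is a retro-hetero-Diels-Alder loss of carbon dioxide from a 3,6-dihydro-2-pyranone to a diene.

The acetoxy member and the propyl member differ in one group, the one on C3: an acetoxy group in the former, a propyl group in the latter. On the left-hand side of each reaction stands one molecule with a six-membered ring. On the right-hand side stand two molecules: carbon dioxide, which holds C9 and O6, and an open-chain diene with the carbon chain C8, C1, C3, C5. The two reactions change the same bonds. C8-C9 breaks and C5-O6 breaks, and the ring is gone. C8-C1 rises to a double bond, C3-C5 rises to a double bond and O6-C9 rises to a double bond, while C1-C3 drops to a single bond. The changed group stands on C3 on both sides, directly on an atom whose bonds change. On the left-hand side C3 is a ring carbon, next to C5, which carries O6. On the right-hand side C3 is an inner carbon of the diene. The acetoxy member joins its group to C3 through oxygen, the propyl member through carbon.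

The structures of reactants and products were optimised once, at B3LYP-D3(BJ)/def2-SVP, and both levels use them; gas phase and electronic energy are common to the four reaction energies; which member has the lower, that is the more negative, reaction energy is said only for differences above 1.0 kcal/mol; either member's reaction energy is a difference between the separate, relaxed molecules of the two sides: right-hand side less left-hand side. At B3LYP-D3(BJ)/def2-SVP the acetoxy member shows a reaction energy of -0.8 kcal/mol, the propyl member one of 0.6 kcal/mol; the acetoxy member's reaction energy is the lower of the two, by 1.4 kcal/mol. At B3LYP-D3(BJ)/def2-TZVP the reaction energy of the acetoxy member is -6.4 kcal/mol and that of the propyl member -5.8 kcal/mol: a difference of 0.6 kcal/mol, too close to call. The difference, the propyl member's reaction energy less the acetoxy member's, is itself a reaction energy: that of a formal exchange, the propyl member's reaction run forwards and the acetoxy member's run backwards. The step from B3LYP-D3(BJ)/def2-SVP to B3LYP-D3(BJ)/def2-TZVP changes the reaction energy of the acetoxy member by -5.6 kcal/mol and that of the propyl member by -6.4 kcal/mol; the difference was +1.4 kcal/mol and becomes +0.6 kcal/mol: a change of 0.8 kcal/mol. For this class the count runs over 387 pairs, which draw on 306 reactions: signs aside, the median is 6.6 kcal/mol for a reaction energy's shift and 0.3 kcal/mol for a difference's change, and 0.8 kcal/mol bounds the change in eight pairs out of ten; 285 pairs can be ranked at B3LYP-D3(BJ)/def2-SVP, and at B3LYP-D3(BJ)/def2-TZVP the ranking is unchanged in 259, reversed in none and lost, as too close, in 26; this pair was itself counted. Given a further pair from this class, estimate the difference at B3LYP-D3(BJ)/def2-TZVP by the one at B3LYP-D3(BJ)/def2-SVP; eight times out of ten the two lie within 0.8 kcal/mol; in 259 of the 285 ranked pairs the lower member stays the same; for a single reaction energy the median shift is 6.6 kcal/mol, two times the difference's 0.3 kcal/mol or more; whether either level is right in itself, these counts do not say. Held against that rule, this pair's difference changes by 0.8 kcal/mol, within the rule's 0.8 kcal/mol; at B3LYP-D3(BJ)/def2-SVP the lower reaction energy belongs to the acetoxy member; at B3LYP-D3(BJ)/def2-TZVP the call is too close.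

How often such an estimate holds was counted on some computed cases of the class; for further cases it may hold less often.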